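In `CC[N:9]=[N+:3]=[N-:6].COC(=O)CC[C:4]#[CH:2]>>CC[n:9]1[n:3][n:6][c:4](CCC(=O)OC)[cH:2]1` I have two bonds to make, N9-C2 and N6-C4. Do I have any to break? N9, N3 and N6 stay linked as a chain, and C2 stays joined to C4, so I have none. I check the ends. N9 carries the ethyl group. N6 is the terminal nitrogen of the chain. C4 carries the side chain with the ester group, and C2 carries the hydrogen. The new ring has five atoms: N9, N3, N6, C4 and C2.

The step drawn here, read from left to right, is a 1,3-dipolar cycloaddition of an azide to an alkyne.

Now the calculation. The saddle point and the minima on both sides were optimised at B3LYP-D3(BJ)/def2-SVP, and each other level is a single point on those geometries. At the saddle point, the reacting atoms form a ring of five atoms. I have three questions. How far does each other level shift the barrier, and which way? How high is the barrier at each level? What is the reaction energy at each level?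

I fix the convention now: unless something else is named, an energy here is an electronic energy at B3LYP-D3(BJ)/def2-SVP in the gas phase and a barrier is counted from the separated molecules.

I start with the shifts. I take the level that differs from the reference in both parts of its name. With B3LYP-D3(BJ)/def2-SVP as the reference, B3LYP/6-31G(d)//B3LYP-D3(BJ)/def2-SVP gives a barrier, counted from the separated molecules, that is 8.0 kcal/mol higher, in electronic energy in the gas phase. Then I take the level that keeps the first part of the name and differs in the second. With B3LYP-D3(BJ)/def2-SVP as the reference, B3LYP-D3(BJ)/def2-TZVP//B3LYP-D3(BJ)/def2-SVP gives a barrier, counted from the separated molecules, that is 5.3 kcal/mol higher, in electronic energy in the gas phase.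

Next come the barriers themselves, with the reference in front and the same order behind it. Level after level on the same structures (the saddle point and the minima on both sides, from B3LYP-D3(BJ)/def2-SVP), the barrier in electronic energy above the separated molecules in the gas phase reads 12.8 kcal/mol at B3LYP-D3(BJ)/def2-SVP, 20.8 kcal/mol at B3LYP/6-31G(d) and 18.1 kcal/mol at B3LYP-D3(BJ)/def2-TZVP.

That leaves the far end of the path, the product `CCn1cc(CCC(=O)OC)nn1`. I write down the reference entry: a reaction energy of -77.2 kcal/mol between the separate, relaxed molecules of the two sides, in electronic energy at B3LYP-D3(BJ)/def2-SVP in the gas phase. Beside it I set a reaction energy of -72.0 kcal/mol between the separate, relaxed molecules of the two sides, in electronic energy at B3LYP/6-31G(d)//B3LYP-D3(BJ)/def2-SVP in the gas phase. My third entry is a reaction energy of -68.7 kcal/mol between the separate, relaxed molecules of the two sides, in electronic energy at B3LYP-D3(BJ)/def2-TZVP//B3LYP-D3(BJ)/def2-SVP in the gas phase.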